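Start with the small ring in `C[CH:11]1[CH2:8][C:9]1(O)[OH:6]` and read off what sits on each of its corners. You have a three-membered ring of C11, C8 and C9. C9 carries two hydroxyl groups, and one of them is O6 with its hydrogen H6. C11 carries a methyl group and the hydrogen H11. C8 is a methylene between them. The partner is carbon dioxide, `O=[C:10]=[O:1]`, with C10 at its centre and O1 as one of its two oxygens. Now the whole reaction as drawn: `O=[C:10]=[O:1].C[CH:11]1[CH2:8][C:9]1(O)[OH:6]>>O=[CH:10][OH:1].C[C:11](=[CH2:8])[C:9](O)=[O:6]`.

What do you see when you compare the two sides? H11 has moved from C11 to C10, so C11-H11 breaks and C10-H11 forms. H6 has moved from O6 to O1, so O6-H6 breaks and O1-H6 forms. The ring bond C9-C8 breaks as well. The rest is a change of bond type: C11-C8 rises to a double bond, C9-O6 rises to a double bond, and C10-O1 drops to a single bond. You end up with formic acid and an unsaturated carboxylic acid. Count round the reacting atoms C10, H11, C11, C8, C9, O6, H6 and O1, and you have a ring of eight atoms at the transition state.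

What would you guess from this alone? A forecaster argued as follows with no number at hand. The forecaster reasoned that the proton move from O6 to O1 would be the cheapest motion, since it runs between two oxygens. It expected O1-H6 to form before the ring bond C9-C8 broke. It expected C9-C8 to break only once H11 had committed to C10. The forecaster judged that the hydride transfer and the carbon-carbon cleavage would both be costly. The transition state should then sit roughly midway between the two ends. The forecaster concluded that this staggered timing would give a path in two recognizable stages. The forecaster reasoned that carbon dioxide would be a poor acceptor at C10 and that the opening ring would give strong help to the barrier.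

Now turn to the calculation and follow the path from the reactant end. Energies are given in electronic energy at B3LYP-D3(BJ)/def2-SVP in the gas phase, unless something else is named, and a barrier is counted from the complex of the two partners. By bond order is meant the Wiberg bond order in the IAO basis, by charge the IAO charge. You have five bonds to watch: the ring bond C9-C8, the two bonds at H11 and the two bonds at H6. Take one point on the way up. At 24% of the stretch of the path in which the bonds change the electronic energy at B3LYP-D3(BJ)/def2-SVP in the gas phase is 32.8 kcal/mol above the complex of the two partners, with C10-H11 at 1.86 Å (bond order 0.04), O1-H6 at 1.69 Å (0.08), C11-H11 at 1.09 Å (0.89), C9-C8 at 1.83 Å (0.77), O6-H6 at 0.96 Å (0.78).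

Where does the transition state lie? The transition state lies at 64% of the stretch of the path in which the bonds change. And how high is it? The calculation finds a 55.5 kcal/mol barrier in electronic energy above the complex of the two partners at B3LYP-D3(BJ)/def2-SVP in the gas phase. Beside it stands a 68.8 kcal/mol barrier in electronic energy above the complex of the two partners at ωB97M-V/def2-TZVP//B3LYP-D3(BJ)/def2-SVP in the gas phase. The blind forecast of 38.0 kcal/mol for the barrier in electronic energy above the complex of the two partners at B3LYP-D3(BJ)/def2-SVP in the gas phase came out 17.5 kcal/mol too low. As for its place on the path, the blind forecast that the transition state would be central holds: judged by how far the bond changes have come, the transition state is central.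

Which bonds have come furthest there? At the transition state, C11-H11 is less advanced than C9-C8, and at the transition state, C11-H11 and C10-H11 are about equally far along. O6-H6 and O1-H6 are about equally far along at the transition state.

Do the bonds change together or one after the other? Start with the ring bond: C9-C8 reaches half of its change at 53% of the stretch of the path in which the bonds change. For H11, C11-H11 reaches half of its change at 66% of that stretch, and C10-H11 reaches half of its change at 67% of that stretch. So the forecast that C9-C8 would break only once H11 had committed to C10 does not hold. Then the two bonds at H6: O6-H6 reaches half of its change at 77% of that stretch, and O1-H6 reaches half of its change at 77% of that stretch. Along the path O6-H6 and O1-H6 change together. Along the path O6-H6 lags behind C9-C8. On the sequence, the blind forecast that O1-H6 would change before C9-C8 along the path does not hold: along the path O1-H6 lags behind C9-C8. The forecast that the path would run in two stages does not hold: along the path the bonds change in one stage.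

Past the saddle point, watch the same five bonds again. At 74% of the stretch of the path in which the bonds change the electronic energy at B3LYP-D3(BJ)/def2-SVP in the gas phase is 50.8 kcal/mol above the complex of the two partners, with C10-H11 at 1.22 Å (bond order 0.63), O1-H6 at 1.43 Å (0.31), C11-H11 at 1.54 Å (0.25), C9-C8 at 2.15 Å (0.18), O6-H6 at 1.11 Å (0.54). The point at 74% of that stretch is not the path's end: its energy stands 62.7 kcal/mol above the minimum at the product end of the path. For the whole step the calculation gives a -11.9 kcal/mol reaction energy in electronic energy between the minima at the two ends of the path at B3LYP-D3(BJ)/def2-SVP in the gas phase.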